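Drawn side by side, `C=C[C:12]12N[N:7]1[C:3](N)=[CH:2]2>>C=C[c:12]1[nH][n:7][c:3](N)[cH:2]1` is the first reaction and `[H]/N=[CH:1]/[C:8](N)=[N:11]\[C-:6]=[NH2+]>>N=[C:1]=[C:8](N)/[N:11]=[CH:6]/N` is the second reaction.

The reactant of the first reaction is a fused bicycle of five carbons and three nitrogens. Its centre is C12, which carries a vinyl group and is bonded to C2, to N7 and to a ring nitrogen bearing a hydrogen. That ring nitrogen is also bonded to N7, and the three atoms make up a three-membered ring of one carbon and two nitrogens. A four-membered ring runs through C12, N7, C3 and C2 and holds a double bond between C3 and C2. C3 bears an amino group, C2 bears a hydrogen, and N7 bears none: its three bonds all run to ring atoms. The two rings share the bond C12-N7, and that shared bond is the one that breaks. No new bond forms between atoms that were apart in the reactant; what changes besides is the pattern of double bonds around the ring. C3-C2 drops to a single bond, C12-C2 gains double-bond character, and C3-N7 gains double-bond character. With the shared bond gone, the two rings have merged into one five-membered ring, which runs from C12 through the hydrogen-bearing nitrogen to N7, then on to C3 and C2. The two nitrogens stay bonded to each other, side by side in the new ring. The vinyl group stays on C12 and the amino group on C3, and every hydrogen stays on the atom that carried it in the reactant.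

All barriers here stand at ωB97M-V/def2-TZVP on geometries from B3LYP-D3(BJ)/def2-SVP in the gas phase; each barrier is counted from the minimum at the reactant end of the path. Temperature 298.15 K; zero-point and thermal terms from a frequency calculation at B3LYP-D3(BJ)/def2-SVP. From electronic energy to free energy, the first reaction's barrier in kcal/mol reads 19.2 (electronic energy), 18.1 (zero-point energy added), 18.0 (enthalpy), 18.0 (free energy, harmonic, 1 atm), 18.0 (free energy, low modes after Grimme, 1 M).

The second reaction starts from an open chain with no ring at all, three carbons and four nitrogens in all, and it bears formal charges. One end of the chain is an imine nitrogen with a hydrogen, double-bonded to C1, and C1 carries H1. C1 is bonded to C8, which bears an amino group and a double bond to N11. N11 is bonded in turn to C6, the carbon drawn with a formal negative charge and no hydrogen. The other end of the chain is a nitrogen with two hydrogens and a formal positive charge, double-bonded to C6. Two atoms, C8 and N11, stand between C1 and C6 along the chain, and H1 goes from the one end of that stretch to the other: C1-H1 breaks and C6-H1 forms. Along the way C8-C1 and N11-C6 rise to double bonds and C8-N11 drops to a single bond. In the product the imine nitrogen, C1 and C8 are linked by two cumulated double bonds, and C1 bears no hydrogen. C6 now holds the former H1 and is flanked by N11 and a plain amino group, and the drawn product carries no formal charges. Apart from H1, each hydrogen stays on its nitrogen.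

The barrier of the second reaction, kind by kind, in kcal/mol: 23.7 (electronic energy), 20.8 (with zero-point energy), 20.5 (enthalpy), 21.4 (free energy, harmonic, 1 atm), 21.2 (free energy, low modes after Grimme, 1 M). A move of the standard state from 1 atm to 1 M changes neither free-energy barrier: one species goes in and one saddle point comes out in each reaction. The low modes' treatment after Grimme moves the first reaction's barrier by 0.0 and the second's by -0.2 kcal/mol in the last step, apart from the standard state.

Both reactants are built of carbon, nitrogen and hydrogen, and both bear an amino group on a carbon with a double bond. The contrasts are plain in the drawings. A ring system with a vinyl group stands against an open chain with formal charges; the one ends in a five-membered ring, the other in an open chain again. In the first reaction the hydrogens sit on the vinyl group, on ring atoms and on the amino group, and they all stay there. In the second reaction every hydrogen sits on a nitrogen apart from the one on C1, and that one moves to C6. Taken side by side, in the second reaction a hydrogen is among the atoms whose bonds form or break, in the first reaction none is; both start from one molecule and end as one; the two are paired because their electronic barriers lie within 5.0 kcal/mol, their heavy atoms within three, they share no molecule and are not of one class. In electronic energy the second reaction's barrier is the higher by 4.5 kcal/mol, in free energy (low modes after Grimme, 1 M) by 3.2 kcal/mol: the gap has shrunk by 1.3 kcal/mol. Zero-point energy gives +1.8, the step to enthalpy +0.2, the step to free energy -0.9 and the last step +0.2 kcal/mol to the first reaction's barrier less the second's; a plus raises the first reaction's barrier against the second's. No other step moves the gap as far as zero-point energy does; among pairs of this kind (a hydrogen at the changing bonds in one reaction alone; both from one molecule to one) chosen as this one is, computed alike, in which one step leads at all, it is that step in 74 of every 100; zero-point energy and the step to free energy pull against each other. Adding zero-point energy moves the second reaction's barrier by -2.9 and the first reaction's by -1.1 kcal/mol: the second reaction's step is the lower.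

C1-H1 breaks at the imine end of the second reaction's chain, on the carbon joined to C8. As drawn, the first reaction starts with seven bonds to hydrogen, the second with six. The first reaction has seven modes above 2,500 cm-1 in the reactant and seven at the saddle point; the second has six and five; in both the first count equals the number of bonds to hydrogen atoms; the second reaction has one such mode fewer at its saddle point and one bond to hydrogen that breaks, C1-H1; the first reaction has none fewer and none that breaks. Of the two zero-point steps the modes above 2,500 cm-1 give +0.2 in the first reaction and -4.4 kcal/mol in the second, the lower in the second reaction; all other modes together give -1.3 in the first and +1.5 kcal/mol in the second. The zero-point step is the lower where a hydrogen is among the atoms whose bonds form or break, as in 79 of 100 pairs of this kind; here every pair of the kind is counted, whichever step leads, and only the two zero-point steps are compared. The modes above 2,500 cm-1 are the stretches of the bonds to hydrogen; in the second reaction the hydrogen whose bond breaks has no such stretch at the saddle point, and that stretch's zero-point energy comes off the barrier; of the gap of 4.6 kcal/mol that the modes above 2,500 cm-1 put between the two zero-point steps, all other modes together close 2.8 kcal/mol again.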